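`O=[C:9]=[CH:8]Br.COC(C[CH:3]=[O:5])OC`

On seeing the structures, the forecaster reasoned that the central carbon C9 would be the natural site of attack for the carbonyl oxygen O5. It expected C9-O5 to form ahead of C8-C3. The forecaster reasoned that the bromine on C8 would make C9 a readier target for that oxygen, and that the same bromine would lower the nucleophilicity of C8 toward C3. The carbon-carbon bond should then lag even further.

What would this mean for the geometry of the transition state? The forecaster expected C9-O5 to be short at that point. It expected C8-C3 to remain long there, and it saw that gap between the two as the mark of the delay.

How high should the step be? The forecaster judged that the step would not be facile in the gas phase without a Lewis acid. It thought that the chain on C3 would not conjugate with the carbonyl, and that this chain should have no strong effect on the barrier. The forecaster thought that a crossed approach of the two molecules would offset part of the cost.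

What kind of transition state should that give? The forecaster concluded that it would be central overall because one bond would have come a good way and the other would not. It reasoned that the ring closure would be concerted, and that this too would speak for a central position.

As drawn, from left to right, this step is a [2+2] cycloaddition of a ketene with a carbonyl compound to a beta-lactone.

Partner A is `O=[C:9]=[CH:8]Br`, which bears C8 and C9, and partner B is `COC(C[CH:3]=[O:5])OC`, which bears C3 and O5. In partner A, C8 carries the bromine and one hydrogen and is double-bonded to C9, and C9 is double-bonded to its own oxygen. In partner B, C3 carries one hydrogen and is double-bonded to O5, and a methylene links C3 to a carbon with two methoxy groups. The new bonds are C8-C3 and C9-O5. C8-C9 drops to a single bond, and C3-O5 drops to a single bond. The product as drawn holds a four-membered ring. In that product C9 keeps its own oxygen as a carbonyl, C8 keeps the bromine and C3 keeps the chain.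

What do the two contacts look like at the saddle point? This structure has a single imaginary frequency of 399i cm-1. For the carbon-carbon contact, the calculation has C8-C3 at 2.33 Å at the transition state. The forecast of 2.25 Å for C8-C3 is 0.08 Å shorter than the calculated value and counts as a hit. The product has C8-C3 at 1.54 Å at the product end of the path. For the carbon-oxygen contact, the optimised structure has C9-O5 at 1.75 Å at the transition state. The forecast of 1.75 Å for C9-O5 is exactly the calculated value and counts as a hit. The ring of the product holds C9-O5 at 1.37 Å at the product end of the path. In the motion across the saddle point, of the stretching of the two forming bonds in the imaginary mode, C8-C3 makes up 25%, and of the stretching of the two forming bonds in the imaginary mode, C9-O5 makes up 75%.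

How high is the pass? Unless something else is named, an energy here is an electronic energy at M06-2X/def2-TZVP on geometries from B3LYP-D3(BJ)/def2-SVP in the gas phase, and a barrier is counted from the separated molecules. Keeping the structures of the saddle point and of the minima on both sides as B3LYP-D3(BJ)/def2-SVP gave them, the barrier in electronic energy above the separated molecules in the gas phase is 10.8 kcal/mol at B3LYP-D3(BJ)/def2-SVP, 9.4 kcal/mol at B3LYP-D3(BJ)/6-31G(d), 8.9 kcal/mol at PBE0-D3(BJ)/def2-SVP, 17.8 kcal/mol at ωB97X-D/def2-TZVP and 17.6 kcal/mol at M06-2X/def2-TZVP. The blind forecast of 27.0 kcal/mol for the barrier in electronic energy above the separated molecules at M06-2X/def2-TZVP//B3LYP-D3(BJ)/def2-SVP in the gas phase lies 9.4 kcal/mol over the calculated value.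

Where does the path end? Beyond the saddle point lies the product, with a -36.9 kcal/mol reaction energy in electronic energy between the separate, relaxed molecules of the two sides at M06-2X/def2-TZVP//B3LYP-D3(BJ)/def2-SVP in the gas phase.

Does a continuum around the molecules change the barrier? Going from the gas phase to a conductor-like polarizable continuum model of acetonitrile at B3LYP-D3(BJ)/def2-SVP, in electronic energy, moves the barrier, counted from the separated molecules, by 0.2 kcal/mol, which counts as about the same. Going from the gas phase to the SMD (solvation model based on density) continuum model of toluene at B3LYP-D3(BJ)/def2-SVP, in electronic energy, moves the barrier, counted from the separated molecules, by 0.4 kcal/mol, which counts as about the same.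

Where does the cost of the pass sit? The 18.9 kcal/mol of electronic energy to distort partner A, the 5.4 kcal/mol of electronic energy to distort partner B and the electronic interaction energy of -13.5 kcal/mol between them add up to the barrier of 10.8 kcal/mol in electronic energy above the separated molecules at B3LYP-D3(BJ)/def2-SVP in the gas phase. The electronic distortion energy of partner B at B3LYP-D3(BJ)/def2-SVP in the gas phase, 5.4 kcal/mol, is smaller than that of partner A, 18.9 kcal/mol.

Does charge pass between the two molecules on the way up? The charges are IAO charges and the bond orders are of Wiberg's kind, in the IAO basis, at B3LYP-D3(BJ)/def2-SVP. Partner A has taken up 0.08 e of charge at the transition state, and partner B has given up 0.08 e of charge at the transition state.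

How far have the bonds come at the saddle point? The two new contacts stand as C8-C3 with a bond order of 0.29 at the transition state and C9-O5 with a bond order of 0.46. The other two changing bonds stand as C8-C9 with a bond order of 1.37 and C3-O5 with a bond order of 1.43. C8-C3 has made 29% of its change in bond order, and C9-O5 has made 45% of its change in bond order. The two forming bonds have made 37% of their change in bond order on average. Along the path the bonds change in one stage. The blind forecast that the transition state would be central does not hold: the transition state is early.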